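`[CH:7]#[N+:3][CH2-:1].C[Si](C)(C)CC[C:8]#[CH:4]>>C[Si](C)(C)CC[C:8]1=[CH:4][CH2:1][N:3]=[CH:7]1`

`[CH:7]#[N+:3][CH2-:1].c1ccc(CC[C:8]#[CH:4])cc1>>c1ccc(CC[C:8]2=[CH:4][CH2:1][N:3]=[CH:7]2)cc1`

The two reactions drawn here belong to one class: read from left to right, each is a 1,3-dipolar cycloaddition of a nitrile ylide to an alkyne.

The single change between the two structures lies in the side chain of the alkyne: the (trimethylsilyl)methyl member carries a (trimethylsilyl)methyl group where the benzyl member carries a benzyl group. The nitrile ylide is the same molecule in both, a chain of C7, N3 and C1 in which C7 bears one hydrogen and is triple-bonded to the positively charged N3, and C1 is a negatively charged methylene carbon bonded to N3. Each alkyne is terminal: C4 bears a hydrogen, and C8 bears the side chain. The changed group stands further off from the reacting atoms: it is bonded to a methylene carbon, and that methylene carbon is bonded to C8. In both members C7-C8 forms and C1-C4 forms, C8-C4 drops from a triple to a double bond, and the drawing shows no bond breaking. Each product is a neutral ring of five atoms, one of them nitrogen. The triple bond of the ylide appears in the product as a carbon-nitrogen double bond, and C1 is a ring methylene carbon between N3 and C4. The side chain stays on C8.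

The level and the medium stay the same throughout: B3LYP-D3(BJ)/def2-SVP, in the gas phase; the zero of both barriers is the separated molecules; which barrier is the lower is said only for gaps over 1.0 kcal/mol; the geometries come from B3LYP-D3(BJ)/def2-SVP for both kinds of energy, the harmonic frequencies from the same level; the zero-point-corrected energy is the electronic energy plus the zero-point energy of the harmonic vibrations.

In electronic energy the calculation gives 7.4 kcal/mol for the (trimethylsilyl)methyl member and 5.4 kcal/mol for the benzyl member, a gap of 2.0 kcal/mol with the benzyl member as the lower.

In the zero-point-corrected energy one finds a barrier of 8.4 kcal/mol for the (trimethylsilyl)methyl member and of 6.7 kcal/mol for the benzyl member; the gap is 1.7 kcal/mol, and the lower barrier is the benzyl member's.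

Between electronic energy and the zero-point-corrected energy the two barriers move by +1.0 kcal/mol (the (trimethylsilyl)methyl member) and +1.3 kcal/mol (the benzyl member); the gap, the benzyl member's barrier less the (trimethylsilyl)methyl member's, goes from -2.0 kcal/mol to -1.7 kcal/mol: a move of 0.3 kcal/mol.

With 136 pairs of 153 reactions of this class counted, a single barrier moves by a median of 0.9 kcal/mol, the gap of a pair by a median of 0.2 kcal/mol, signs left aside; eight of ten gaps stay within 0.4 kcal/mol; counted over the 99 pairs whose gap is called in electronic energy: the same order in the zero-point-corrected energy in 94, the other order in none, too close to call in 5; this pair is among those counted.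

With a further pair of the class in view, the gap in the zero-point-corrected energy is estimated as the gap in electronic energy, plus or minus 0.4 kcal/mol in eight cases of ten; the barriers themselves move at least twice as far: 0.9 kcal/mol in the median against 0.2 kcal/mol; the 0.4 kcal/mol comes from the spread of the gaps' moves and says nothing of the error of the harmonic treatment.

The gap of this pair moves by 0.3 kcal/mol, which lies within the 0.4 kcal/mol that covers eight cases of ten; and the order stands: the lower barrier is the benzyl member's in electronic energy and in the zero-point-corrected energy.

How often such an estimate holds was counted on some computed cases of the class; for further cases it may hold less often.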